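Which bonds have to be made and broken in this reaction, `C/[N+:5]([O-:1])=[CH:6]/c1ccc(F)cc1.FC(F)(F)[C:8]#[CH:9]>>C[N:5]1[O:1][C:8](C(F)(F)F)=[CH:9][C@H:6]1c1ccc(F)cc1`?

As drawn, from left to right, this step is a 1,3-dipolar cycloaddition of a nitrone to an alkyne.

Let us take the bonds one at a time. Two bonds have to be made, C6-C9 and O1-C8. No bond has to be broken outright. What the drawing asks for is that two multiple bonds each give up one bond: C6-N5 drops to a single bond, and C9-C8 drops from a triple to a double bond.

Now look at what sits at each of these atoms, starting with the nitrone. O1 is bonded to N5 alone and carries a formal negative charge. N5 carries a formal positive charge and, beside O1 and C6, bears a methyl group. C6 is the carbon of the double bond to N5, and it bears one hydrogen and a para-fluorophenyl group.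

The alkyne has two different ends. C8 bears the trifluoromethyl group, and C9 bears a hydrogen. The pairing as drawn is therefore fixed by the labels: O1 goes to C8, the carbon with the trifluoromethyl group, and C6 goes to C9, the carbon with the hydrogen.

In the product, `C[N:5]1[O:1][C:8](C(F)(F)F)=[CH:9][C@H:6]1c1ccc(F)cc1`, what is new is a ring of five atoms, running N5, O1, C8, C9, C6, with the double bond between C8 and C9 inside it. The formal charges on N5 and O1 are gone. C6 now bears its hydrogen and its para-fluorophenyl group as a drawn stereocentre.

The geometries come from B3LYP-D3(BJ)/def2-SVP; the barriers, electronic energies in the gas phase, count from the separated molecules. At M06-2X/def2-TZVP this step's barrier is 12.5 kcal/mol, at ωB97M-V/def2-TZVP 10.8 kcal/mol: a move by -1.7 kcal/mol. That move has a median of -1.2 kcal/mol in its class (194 steps computed alike) and runs from -1.9 kcal/mol to -0.8 kcal/mol in eight of ten: this step lies inside that span. What to allow for on a next step of this class computed alike: 0.7 kcal/mol around the barrier at M06-2X/def2-TZVP with the class's median added, as in eight of ten or more of these steps. On this step itself 12.5 kcal/mol with the median added gives 11.3 kcal/mol, 0.5 kcal/mol from the 10.8 kcal/mol at ωB97M-V/def2-TZVP: within that allowance.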